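What the forecaster had before it was limited: the structures of this step, the bonds that change, the level, the medium and what was asked. It saw no number of the calculation, so neither a length, a charge, a bond order nor an energy of the path was open to it.

The reaction as drawn is `C/[N:2]=[CH:4]/[O:8][c:9]1ncc(-c2ccccc2F)cn1>>C[N:2]([CH:4]=[O:8])[c:9]1ncc(-c2ccccc2F)cn1`. As drawn, from left to right, this step is a Chapman rearrangement.

In the reactant, O8 links C4 to C9, a carbon of a six-membered ring that holds two ring nitrogens. C9 stands between those two nitrogens, and a fluorophenyl group sits on the ring carbon across from C9. N2 carries a methyl group and is double-bonded to C4, which bears one hydrogen. In the product, N2 carries the methyl group, C4 and C9, while C4 is joined to O8 and to its hydrogen. C9-N2 forms and C9-O8 breaks in the same step, so the ring moves from oxygen to nitrogen. As drawn, O8-C4 rises to a double bond and C4-N2 drops to a single bond.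

From these structures alone the forecaster reasoned that N2 would attack C9 through its lone pair while O8 departed. It reasoned that the two ring nitrogens flanking C9 would make that carbon electron poor and would spread the charge arriving there. The forecaster thought that O8 would be a comfortable group to release because C4 would become a carbonyl carbon. The forecaster argued that the arrangement of N2, C4, O8 and C9 would force poor overlap between the nitrogen lone pair and the ring at C9. The forecaster concluded that its barrier should come from this cost set against the help of the ring. For the transition state it expected a long forming bond C9-N2 and a stretched breaking bond C9-O8. It expected the two bonds to be partial to a similar degree, so the transition state should sit centrally between reactant and product.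

What the calculation gives can now be taken item by item. Start with the bond that forms, which settles at a C9-N2 distance of 1.40 Å at the product end of the path; on the way there the optimised structure has a C9-N2 distance of 1.78 Å at the transition state. The forecast of 2.00 Å for C9-N2 was 0.22 Å too long. The bond that breaks starts from a C9-O8 distance of 1.37 Å at the reactant end of the path and reaches a C9-O8 distance of 1.64 Å at the transition state. The forecast of 1.80 Å for C9-O8 was 0.16 Å too long. This structure is a saddle point, with a single imaginary frequency of 499i cm-1. Of the stretching of the two forming and breaking bonds in the imaginary mode, C9-N2 makes up 49%.

The next question is how far the bonding has come. Charges are IAO charges and bond orders are Wiberg bond orders in the IAO basis, at B3LYP-D3(BJ)/def2-SVP. Around C9 the structure shows a C9-N2 bond order of 0.52 at the transition state and a C9-O8 bond order of 0.60. Around C4 it shows an O8-C4 bond order of 1.28 and a C4-N2 bond order of 1.61. The incoming nitrogen stands at -0.31 e on N2 at the reactant end of the path and then at -0.20 e on N2 at the transition state. The departing oxygen stands at -0.31 e on O8 at the reactant end of the path and then at -0.36 e on O8 at the transition state. Measured against the two ends of the path, C9-N2 has made 48% of its change in bond order. C9-O8 has made 38% of its change in bond order. The two forming and breaking bonds have made 43% of their change in bond order on average, alongside a synchronicity of 0.89 at the transition state. The blind forecast that the transition state would be central holds: this is a central transition state.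

The energies remain. Here the level is M06-2X/def2-TZVP//B3LYP-D3(BJ)/def2-SVP in the gas phase, energies are told in free energy (low modes after Grimme, 1 atm) and a barrier is measured from the reactant at its lowest located minimum, save where something else is named. Between the two ends of the step the calculation places a reaction energy of -22.9 kcal/mol between the reactant and the product, each at its lowest located minimum, in free energy (low modes after Grimme, 1 atm) at M06-2X/def2-TZVP//B3LYP-D3(BJ)/def2-SVP in the gas phase. Continuum media offer one further reading. The barrier, counted from the reactant at its lowest located minimum, falls by 2.3 kcal/mol on the way from the gas phase into the SMD (solvation model based on density) continuum model of acetonitrile, at B3LYP-D3(BJ)/def2-SVP, in electronic energy. The barrier, counted from the reactant at its lowest located minimum, falls by 1.5 kcal/mol on the way from the gas phase into the SMD (solvation model based on density) continuum model of toluene, at B3LYP-D3(BJ)/def2-SVP, in electronic energy. The last question is how high the passage lies across the levels. With the saddle point and the minima on both sides kept as optimised at B3LYP-D3(BJ)/def2-SVP, the barrier in free energy (low modes after Grimme, 1 atm) above the reactant at its lowest located minimum in the gas phase comes to 33.1 kcal/mol at B3LYP-D3(BJ)/def2-SVP, 36.1 kcal/mol at M06-2X/6-311+G(d,p), 30.8 kcal/mol at PBE0-D3(BJ)/def2-SVP, 33.7 kcal/mol at ωB97X-D/6-311+G(d,p) and 36.6 kcal/mol at M06-2X/def2-TZVP. The blind forecast of 30.0 kcal/mol for the barrier in free energy (low modes after Grimme, 1 atm) above the reactant at its lowest located minimum at M06-2X/def2-TZVP//B3LYP-D3(BJ)/def2-SVP in the gas phase was 6.6 kcal/mol too low.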